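Exam question: in the step `[CH:7]#[N+:8][CH2-:9].COC(=O)c1ccc([C:6]#[CH:3])cc1>>COC(=O)c1ccc([C:6]2=[CH:3][CH:7]=[N:8][CH2:9]2)cc1`, which bonds are made and broken, and how does the barrier of this step stand within its class?

C7-C3 and C9-C6 have to be made, and no bond has to be broken outright. The step drawn here, read from left to right, is a 1,3-dipolar cycloaddition of a nitrile ylide to an alkyne.

The nitrile ylide is a chain of three heavy atoms. C7 carries one hydrogen and is triple-bonded to N8, which bears the formal positive charge. N8 is singly bonded to C9, a methylene end with the formal negative charge. The alkyne is terminal: C3 carries one hydrogen, and C6 carries a benzene ring whose para position holds a methyl ester group. The new bonds pair the two hydrogen-bearing carbons, C7 and C3, and join the methylene end C9 to the aryl-bearing C6. C3-C6, a triple bond in the alkyne, drops to a double bond. The carbon-nitrogen triple bond of the ylide is a double bond in the product. Both formal charges are gone from the drawn product, a neutral molecule in which C6, C3, C7, N8 and C9 make up a five-membered ring. C9 lies between N8 and C6 as the one ring carbon with two hydrogens, and C6 is the ring carbon with no hydrogen.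

Every barrier is taken from the separated molecules; one level serves throughout, B3LYP-D3(BJ)/def2-SVP, and the energies are electronic; the structures are the gas-phase ones throughout, and a solvent model is laid on them in single-point calculations. For this step a barrier of 4.7 kcal/mol in the gas phase stands beside one of 5.5 kcal/mol in a conductor-like polarizable continuum model of toluene; the shift with the change of medium is +0.8 kcal/mol. Across the 305 steps counted in this class, a median shift of +1.0 kcal/mol is found, and a span of +0.6 kcal/mol to +1.4 kcal/mol for eight of ten; this step, itself counted, lies within that span. With a further step of the class in view, to get the barrier in the conductor-like model of toluene, add 1.0 kcal/mol to the one in the gas phase; the margin that goes with the estimate is 0.4 kcal/mol (so far does the span reach from its median); such a margin leaves the continuum model's own error aside. This step's barrier by the rule is 4.7 kcal/mol plus 1.0 kcal/mol, which is 5.7 kcal/mol, and the calculation in the conductor-like model of toluene has 5.5 kcal/mol; the two lie 0.2 kcal/mol apart, inside the margin; with nothing added the gap would be 0.8 kcal/mol.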